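Take the drawing first, and keep your eye on the atoms that carry labels: `CO[C:2](C)=[C:1]=O.FC(F)(F)c1cccc([CH:9]=[O:5])c1>>CO[C@:2]1(C)[C:1](=O)[O:5][C@H:9]1c1cccc(C(F)(F)F)c1`. What sits on them? In the ketene, C2 bears a methoxy group and a methyl group, and a double bond joins it to C1. C1 bears nothing but its own oxygen, joined by a second double bond. In the aldehyde, C9 bears one hydrogen and an aryl ring, and O5 is the oxygen of its double bond. That ring carries a trifluoromethyl group in the meta position relative to the aldehyde group.

Which bonds must change, when you compare the two sides? Two bonds form, C2-C9 and C1-O5. C2-C1 drops to a single bond. C9-O5 drops to a single bond as well. The drawn product holds a four-membered ring. In that product C2 still bears the methoxy and methyl groups, C9 still bears the hydrogen and the aryl ring, and C1 keeps its oxygen as a carbonyl group. The step drawn here, read from left to right, is a [2+2] cycloaddition of a ketene with a carbonyl compound to a beta-lactone.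

What would you reason from these structures alone, with no number in hand? The forecaster reasoned that C1 would be the electrophilic site of the ketene and that O5 would be the natural nucleophile. The first real contact along the path should therefore be O5 coming toward C1. The forecaster argued that the methoxy group would enrich C2 (probably a mistake, since such a group withdraws inductively from its own carbon and donates toward the far carbon of the double bond) and that the electron-poor ring would sharpen C9 as an electrophile. On that argument, those two effects should favour closure of C2-C9 once C1-O5 had begun to develop, but they should leave the order alone. The forecaster concluded that C1-O5 would lead and that C2-C9 would complete only behind the transition state. The path would then run in two stages under one barrier. And the height? The forecaster reasoned that the ketene would have to bend and that the aldehyde would have to rotate out of conjugation with the ring. The donor methoxy group and the electron-poor aldehyde should lower that cost somewhat. The forecaster pictured a central transition state, and it reasoned that the leading bond would be advanced while the lagging one would still be long.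

Now follow the path itself, from the reactant end. Barriers are counted from the complex of the two partners; unless something else is named they are given in electronic energy, in the gas phase, at B3LYP-D3(BJ)/def2-SVP. Bond orders are Wiberg bond orders in the IAO basis. What is there to look at in the molecule? Put your finger on C2-C9 and C1-O5, and on the energy beside them. At 1% of the stretch of the path in which the bonds change the electronic energy at B3LYP-D3(BJ)/def2-SVP in the gas phase is 13.7 kcal/mol above the complex of the two partners, with C2-C9 at 2.84 Å (bond order 0.04), C1-O5 at 2.29 Å (0.09).

Where along the way is the top of the climb? The transition state comes at 20% of the stretch of the path in which the bonds change. The calculation gives a barrier of 18.3 kcal/mol in electronic energy above the complex of the two partners at B3LYP-D3(BJ)/def2-SVP in the gas phase, and next to it stands a barrier of 21.8 kcal/mol in electronic energy above the complex of the two partners at ωB97M-V/def2-TZVP//B3LYP-D3(BJ)/def2-SVP in the gas phase. Concerning that height, the blind forecast of 24.0 kcal/mol for the barrier in electronic energy above the complex of the two partners at B3LYP-D3(BJ)/def2-SVP in the gas phase was 5.7 kcal/mol too high. Now the place of the saddle point on the path: the blind forecast that the transition state would be central does not hold: judged by how far the bond changes have come, the transition state is early. And what does the saddle point hold for the two bonds? There, C1-O5 is further along than C2-C9 at the transition state.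

Do the two bonds change in one go, or does each keep its own timing? Watch where each of them passes its midpoint. C1-O5 reaches half of its change at 26% of the stretch of the path in which the bonds change, and C2-C9 reaches half of its change at 56% of that stretch. The blind forecast that C1-O5 would change before C2-C9 along the path holds: along the path C1-O5 changes before C2-C9. Turning to the shape of the whole path, the forecast that the path would run in two stages does not hold: the path has a single stage.

Now go to the far side of the stretch, with your eye on the same two bonds. What do you find there? At 99% of the stretch of the path in which the bonds change the electronic energy at B3LYP-D3(BJ)/def2-SVP in the gas phase is 16.9 kcal/mol below the complex of the two partners, with C2-C9 at 1.65 Å (bond order 0.84), C1-O5 at 1.38 Å (1.00). The point at 99% of that stretch is not the path's end: its energy stands 12.9 kcal/mol above the minimum at the product end of the path. Last of all comes a reaction energy in electronic energy between the minima at the two ends of the path at B3LYP-D3(BJ)/def2-SVP in the gas phase that comes to -29.8 kcal/mol.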